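`C[Si](C)(C)[C-:9]([CH:2]=[CH2:6])[N+:4](C)=[CH2:7]>>C[Si](C)(C)[C:9]1=[CH:2][CH2:6][CH2:7][N:4]1C`

`COc1cccc([C-:9]([CH:2]=[CH2:6])[N+:4](C)=[CH2:7])c1>>COc1cccc([C:9]2=[CH:2][CH2:6][CH2:7][N:4]2C)c1`

The two reactions shown share their class: either one, taken from left to right as drawn, is a 1,5-electrocyclisation of a C-vinyl azomethine ylide.

Same core in the trimethylsilyl member and the 3-methoxyphenyl member: the left-hand side is an open chain running C6, C2, C9, N4, C7, with a methyl group on N4. In that chain N4 carries a formal plus charge and C9 a formal minus charge. The right-hand side is a five-membered ring made of those same five atoms, with no formal charges. New on the right-hand side is the bond C7-C6, which closes the ring. C9-C2 rises to a double bond. The double bond between C2 and C6 is gone: C2-C6 drops to a single bond. The double bond between N4 and C7 is gone as well: N4-C7 drops to a single bond.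

The one group that differs stands on C9, on both sides. In the trimethylsilyl member a silicon atom is bonded directly to C9. In the 3-methoxyphenyl member a phenyl ring is bonded to C9 through one ring carbon, with the methoxy group meta to that carbon. Either way the group sits on an atom whose bonds change, next to C2 and N4. In the product ring, C9 lies opposite the new bond C7-C6.

Two reaction energies within 1.0 kcal/mol of each other are too close to call; otherwise the more negative one is named as the lower; the four numbers rest on the structures optimised at B3LYP-D3(BJ)/def2-SVP, on which the harmonic frequencies are computed at the same level; the reaction energies compared come from the single level B3LYP-D3(BJ)/def2-SVP, for the gas phase; either member's reaction energy is a difference between the reactant and the product, each at its lowest located minimum: right-hand side less left-hand side; the conditions behind a free energy are an ideal gas at 1 atm for each molecule, and 298.15 K.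

In electronic energy the trimethylsilyl member shows a reaction energy of -41.0 kcal/mol, the 3-methoxyphenyl member one of -38.6 kcal/mol, so that the trimethylsilyl member lies 2.4 kcal/mol lower.

The trimethylsilyl member's reaction energy in free energy amounts to -39.1 kcal/mol, the 3-methoxyphenyl member's to -35.8 kcal/mol, so that the trimethylsilyl member lies 3.3 kcal/mol lower.

Run the 3-methoxyphenyl member's reaction forwards and the trimethylsilyl member's backwards, on paper: the energy of that exchange is the 3-methoxyphenyl member's reaction energy less the trimethylsilyl member's.

From electronic energy to free energy, +1.9 kcal/mol is the shift of the trimethylsilyl member's reaction energy and +2.8 kcal/mol that of the 3-methoxyphenyl member's; with its sign, the difference is +2.4 kcal/mol before and +3.3 kcal/mol after the change, 0.9 kcal/mol apart.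

For 154 counted pairs from 112 reactions of the class, a pair's difference changes by a median of 0.3 kcal/mol, against 2.7 kcal/mol for a reaction energy alone, both as sizes; in eight pairs out of ten the change is 0.8 kcal/mol or less; a lower member can be named in electronic energy in 132 pairs: in free energy the same member is lower in 125, the other in none, and the call is too close in 7; the pairs counted for the class include this pair.

On a further pair from this class, take the difference in free energy to be its value in electronic energy: within 0.8 kcal/mol of that value eight times out of ten; the ranking is kept in 125 of 132 ranked pairs; a difference changes by 0.3 kcal/mol in the median, a reaction energy on its own shifts by 2.7 kcal/mol: at least twice as much; agreement between the two settings is counted; the accuracy of the harmonic treatment is a separate matter.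

This pair's own difference changes by 0.9 kcal/mol between the two settings, outside the rule's 0.8 kcal/mol; the ranking is the same both times: the trimethylsilyl member lies lower in electronic energy and in free energy.

How often such an estimate holds was counted on some computed cases of the class; for further cases it may hold less often.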